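Notes to self, starting at the reactant end of the path, where every bond is still as drawn on the left: two separate molecules, nothing made yet. The step on one line: `O=[C:7]=[CH:3]F.FC(F)(F)[CH:4]=[O:9]>>O=[C:7]1[C@@H:3](F)[C@@H:4](C(F)(F)F)[O:9]1`. As drawn, from left to right, this step is a [2+2] cycloaddition of a ketene with a carbonyl compound to a beta-lactone.

The ketene partner is `O=[C:7]=[CH:3]F`. C7 is its central carbon, double-bonded to C3 on one side and to an unlabelled oxygen on the other. C3 is the terminal carbon and carries one fluorine and one hydrogen, so this is fluoroketene. The carbonyl partner is `FC(F)(F)[CH:4]=[O:9]`, trifluoroacetaldehyde. C4 is its aldehyde carbon, double-bonded to O9, and it carries one hydrogen and a trifluoromethyl group. O9 carries nothing beyond its bond to C4.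

Now the bookkeeping. Two bonds form. C3-C4 is a new carbon-carbon bond, joining the fluorine-bearing end of the ketene to the aldehyde carbon. C7-O9 is a new carbon-oxygen bond, joining the central carbon of the ketene to the aldehyde oxygen. Two other bonds change order: C3-C7 drops to a single bond, and C4-O9 drops to a single bond. Neither of these two is lost, and no bond breaks outright. The unlabelled oxygen stays double-bonded to C7 all the way through.

The product is `O=[C:7]1[C@@H:3](F)[C@@H:4](C(F)(F)F)[O:9]1`, a beta-lactone with a four-membered ring. Walking round it: C7 is bonded to C3, C3 to C4, C4 to O9, and O9 to C7. C7 is now the lactone carbonyl carbon, with its oxygen outside the ring. C3 stands next to that carbonyl carbon and still has its fluorine and its hydrogen. C4 still has its trifluoromethyl group and its hydrogen, and it is bonded to the ring oxygen O9. So the fluorine and the trifluoromethyl group end up on neighbouring ring carbons. C3 and C4 each have four different substituents in the product, and both are drawn as defined stereocentres.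

Where on the path does the saddle point lie, and how far have C3-C4 and C7-O9 come there?

At B3LYP-D3(BJ)/def2-SVP in the gas phase: electronic energies, counted from the complex of the two partners; a bond's progress is the share made of its change in Wiberg bond order between the path's two ends. The step has a barrier of 13.5 kcal/mol and a reaction energy of -43.0 kcal/mol. The saddle point has C3-C4 at 2.22 Å (bond order 0.28) and C7-O9 at 2.10 Å (bond order 0.22). On the mean the two forming bonds have come 25% of their way at the saddle point; the 342 steps of its class computed alike show a median of 34%, eight of ten between 29% and 41%: this step lies under the lower end of that span. Cut in two at their median reaction energy, -30.7 kcal/mol, these steps part so: the more downhill half has its saddle points at a median of 32%, the other half at 36%: 4 points apart, the more downhill half the less far along, but step by step the tie is weak (a correlation of +0.33 between reaction energy and progress; under +0.50): in this class the two halves do not part clearly; this step is of the more downhill half. Its class beside two others computed alike, in the order of their median reaction energies; each gives that median and the median of how far the bonds have come at the saddle points: 3,848 steps of the kind a Diels-Alder reaction: -34.9 kcal/mol, 35%; this step's own class, 342 steps: -30.7 kcal/mol, 34%; 210 steps of the kind an electrocyclic ring opening of a cyclobutene: -9.5 kcal/mol, 45%. In this step's class the bonds have come within 7 points of the class's median in eight of ten or more of the steps: so much to allow for on a next step of the class.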